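Question: for the exo addition `Br/[CH:5]=[CH:4]/[CH:3]=[CH2:1].O=C1C=CC(=O)[CH:6]=[C:2]1F>>O=C1C=CC(=O)[C@H:6]2[CH2:1][CH:3]=[CH:4][C@H:5](Br)[C@@:2]12F`, what would a reader of the bare structures forecast for the transition state and its barrier, and what does the calculation give?

The forecaster thought at once of a cycloaddition in which both new bonds are made in a single event. As drawn, C1-C6 forms and C5-C2 forms, C3-C4 rises to a double bond, and C1-C3, C4-C5 and C6-C2 each drop to a single bond. The reacting atoms make up a ring of six atoms at the saddle point, and the arrangement is exo. To fix the names, partner A is `[CH2:1]=[CH:3]/[CH:4]=[CH:5]/Br`, which bears C1, C3, C4 and C5, and partner B is `O=C1C=CC(=O)[C:2](F)=[CH:6]1`, which bears C2 and C6.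

The forecaster reasoned that the two carbonyl groups of the quinone pull electron density from its reacting double bond, and that the fluorine adds to this pull. It thought the bromine on the diene to be a weak donor, so the pairing should be a favourable one. The barrier was therefore expected to lie below that of a diene and an alkene without such groups.

The forecaster judged the two new bonds to be unequal. The contact between C1 and C6 should be unhindered, because C1 is an unsubstituted chain end and C6 carries only hydrogen. That bond was expected to be the shorter of the two at the saddle point. The forecaster argued that C5 bears the bromine and C2 the fluorine, and that these two atoms would repel each other. The bond between C5 and C2 was therefore expected to stay long. The overall degree of bond making should be intermediate in the forecaster's view, so it guessed a central transition state.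

For the height, the forecaster assumed a small electronic part for so favourable a pairing. On top of it the forecaster expected an entropy penalty for joining two molecules into one. The forecaster reasoned that the exo path would lack a stabilising contact with the carbonyl groups, and that this should push the barrier up a little.

Now the calculation, beginning with the geometry. The optimised saddle point has a C1-C6 distance of 2.08 Å at the transition state. On this bond, the forecast of 2.15 Å for C1-C6 was 0.07 Å too long, which counts as a hit. The other new bond appears there with a C5-C2 distance of 2.42 Å. The forecast of 2.45 Å for C5-C2 was 0.03 Å too long, which counts as a hit. The path ends with a C1-C6 distance of 1.53 Å at the product end of the path and a C5-C2 distance of 1.54 Å.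

How far have the bonds come at that point? A word on definitions: charges are IAO charges and bond orders are Wiberg bond orders in the IAO basis, at B3LYP-D3(BJ)/def2-SVP. In these terms C1-C6 stands at 45% of its change in bond order at the transition state, and C5-C2 stands at 27% of its change in bond order. Within the six-atom ring the calculation also finds C3-C4 with a bond order of 1.41, C1-C3 with a bond order of 1.41 and C4-C5 with a bond order of 1.46. The double bond of the quinone is found as C6-C2 with a bond order of 1.33. For the pair of new bonds, on average the two forming bonds stand at 36% of their change in bond order. As to where the saddle point lies along the path, the blind forecast that the transition state would be central does not hold: the transition state is early.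

Which way does charge flow between the two molecules? The frontier orbitals give a gap of 2.6 eV from the HOMO of partner A to the LUMO of partner B at B3LYP-D3(BJ)/def2-SVP, and in the opposite direction a gap of 6.5 eV from the HOMO of partner B to the LUMO of partner A at B3LYP-D3(BJ)/def2-SVP. At the saddle point itself, partner A has given up 0.15 e of charge at the transition state.

Last come the energies, and a convention is needed: what follows is free energy (low modes after Grimme, 1 atm) at ωB97M-V/def2-TZVP on geometries from B3LYP-D3(BJ)/def2-SVP in the gas phase wherever nothing else is named, with each barrier counted from the separated molecules. Bending the molecules costs 21.2 kcal/mol of electronic energy to distort partner A into its transition-state shape at B3LYP-D3(BJ)/def2-SVP in the gas phase. The quinone needs 12.7 kcal/mol of electronic energy to distort partner B into its transition-state shape at B3LYP-D3(BJ)/def2-SVP in the gas phase. Against these stands an electronic interaction energy of -22.1 kcal/mol between the two distorted partners at the transition state at B3LYP-D3(BJ)/def2-SVP in the gas phase. The result is a barrier in electronic energy above the separated molecules at B3LYP-D3(BJ)/def2-SVP in the gas phase that comes to 11.7 kcal/mol. The product side is reached with a reaction energy of -25.3 kcal/mol in free energy (low modes after Grimme, 1 atm) between the separate, relaxed molecules of the two sides at ωB97M-V/def2-TZVP//B3LYP-D3(BJ)/def2-SVP in the gas phase. The quantity asked for is a barrier in free energy (low modes after Grimme, 1 atm) above the separated molecules at ωB97M-V/def2-TZVP//B3LYP-D3(BJ)/def2-SVP in the gas phase that comes to 34.5 kcal/mol. Regarding this height, the blind forecast of 27.0 kcal/mol for the barrier in free energy (low modes after Grimme, 1 atm) above the separated molecules at ωB97M-V/def2-TZVP//B3LYP-D3(BJ)/def2-SVP in the gas phase was 7.5 kcal/mol too low.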